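Start with the groups on the reacting atoms, and keep the drawing in front of you: `O=[C:5]=[C:7](F)F.CC[C:6]#[C:1][Si](C)(C)C>>CC[C:6]1=[C:1]([Si](C)(C)C)[C:7](F)(F)[C:5]1=O`. The step drawn here, read from left to right, is a [2+2] cycloaddition of a ketene with an alkyne to a cyclobutenone. Partner A is `O=[C:5]=[C:7](F)F`, which bears C5 and C7, and partner B is `CC[C:6]#[C:1][Si](C)(C)C`, which bears C1 and C6. What sits where? On partner A, C7 carries two fluorine atoms, and C5 is bonded to the oxygen and to C7. On partner B, C1 carries the trimethylsilyl group, and C6 carries the ethyl group. Which bonds have to form? Two do: C7-C1 and C5-C6. The product holds a four-membered ring. What else changes in the drawing? C7-C5 drops to a single bond, and the triple bond C6-C1 becomes a double bond, with C5 keeping its oxygen.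

So you have questions to put. Do the two new bonds grow in step, or does one come on first? Which partner gives electrons? What does the shape change cost, and how high is the climb?

Go to the saddle point, which has a single imaginary frequency of 258i cm-1. How far apart are the joining atoms there? You find lengths of 2.72 Å for C7-C1 and 1.96 Å for C5-C6 at the transition state. Now you need a measure of progress. The bond orders are of Wiberg's kind, in the IAO basis and the charges are IAO charges, at B3LYP-D3(BJ)/def2-SVP. How far has each new bond come? C7-C1 stands at 8% of its change in bond order at the transition state, and C5-C6 stands at 32% of its change in bond order. And the sequence? Along the path C5-C6 changes before C7-C1. What about the two old multiple bonds? The optimised structure has a bond order of 1.48 for C7-C5 at the transition state and a bond order of 2.40 for C6-C1. Where does this point lie on the way? The path runs in one stage, and this is an early transition state.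

Which way do the electrons go? Partner B has given up 0.26 e of charge at the transition state. And the frontier orbitals? The gap from the HOMO of partner B to the LUMO of partner A at B3LYP-D3(BJ)/def2-SVP, 4.2 eV, is smaller than the gap from the HOMO of partner A to the LUMO of partner B at B3LYP-D3(BJ)/def2-SVP, 7.2 eV.

Now for the energies. Unless something else is named, an energy here is a free energy (harmonic, 1 atm) at ωB97M-V/def2-TZVP on geometries from B3LYP-D3(BJ)/def2-SVP in the gas phase and a barrier is counted from the separated molecules. What does it cost to bend each partner into shape? The electronic distortion energy of partner A at B3LYP-D3(BJ)/def2-SVP in the gas phase, 16.0 kcal/mol, is larger than that of partner B, 2.7 kcal/mol. Once bent, the two partners meet with an electronic interaction energy of -21.6 kcal/mol between the two distorted partners at the transition state at B3LYP-D3(BJ)/def2-SVP in the gas phase.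

How high is the climb, then? The calculation gives a barrier that comes to 15.3 kcal/mol in free energy (harmonic, 1 atm) above the separated molecules at ωB97M-V/def2-TZVP//B3LYP-D3(BJ)/def2-SVP in the gas phase. And where does the step end? You arrive at a reaction energy of -50.1 kcal/mol in free energy (harmonic, 1 atm) between the separate, relaxed molecules of the two sides at ωB97M-V/def2-TZVP//B3LYP-D3(BJ)/def2-SVP in the gas phase.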